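`CO[C@@:2]1(c2ccncc2)[CH:6]=[CH:1][C:5]1=O`

Bond C5-C2 has to break in `CO[C@@:2]1(c2ccncc2)[CH:6]=[CH:1][C:5]1=O>>CO/[C:2](c1ccncc1)=[CH:6]/[CH:1]=[C:5]=O`, and it is the one bond lost outright. Around it, C5-C1 rises to a double bond, C6-C2 rises to a double bond, and C1-C6 drops to a single bond. The step drawn here, read from left to right, is an electrocyclic ring opening of a cyclobutenone to a vinylketene. Reactant and product are isomers, with one molecule on each side of the arrow. The starting material is built on a four-membered ring of carbons, running C2, C6, C1, C5 and back to C2. C5 is the ketone carbon, and its oxygen carries no label. C1 and C6 are the alkene carbons of the ring, joined by the ring's double bond, and each holds one hydrogen. C2 is a quaternary carbon: it holds C5 and C6 in the ring and carries a methoxy group and a pyridine ring, attached at the position para to the pyridine nitrogen. C2 is also the one stereocentre in the drawing. The bond that breaks therefore runs between the ketone carbon and the carbon holding both substituents. The methoxy group and the pyridine ring stay on C2, and the hydrogens stay where they are, one each on C1 and C6. The product is an open chain running C2, C6, C1, C5. New in it are the ketene unit, with C5 bonded only to C1 and its oxygen, and the double bond between C2 and C6, which makes C2 a flat alkene carbon and ends the stereocentre. The drawing puts the methoxy group trans to C1 across that double bond, with the pyridine ring on the same side as C1. Both barriers are electronic energies in the gas phase, counted from the minimum at the reactant end of the path, on geometries from B3LYP-D3(BJ)/def2-SVP. 19.8 kcal/mol at B3LYP-D3(BJ)/def2-SVP, 25.0 kcal/mol at ωB97M-V/def2-TZVP: this step's barrier moves by +5.2 kcal/mol between the two. Its class, 91 steps computed alike, has a median of +4.1 kcal/mol for that change, with eight of ten from +2.9 kcal/mol to +5.2 kcal/mol: this step lies at the upper edge of that span. For a next step of this class computed alike: add the class's median to the barrier at B3LYP-D3(BJ)/def2-SVP and allow for 1.2 kcal/mol: so near the sum came to the barrier at ωB97M-V/def2-TZVP in eight of ten or more of these steps. This step's own sum, 23.9 kcal/mol, misses its barrier at ωB97M-V/def2-TZVP by 1.1 kcal/mol: within the allowance.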